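Look first at what sits on the reacting atoms. The reactant is `C=[CH:5][CH:8](C)[C:2](N)=[O:1]`. C8 is a saturated carbon that carries a methyl group, the vinyl group through C5, and the amide carbon C2. C2 bears an amino group and is doubly bonded to O1. The product is `C=[CH:5][O:1]/[C:2](N)=[CH:8]\C`. There the vinyl carbon C5 hangs on O1, and C2 keeps its amino group.

Which bonds must change? C5-O1 forms. C8-C5 breaks. C8-C2 rises to a double bond, and C2-O1 drops to a single bond. The reacting atoms O1, C2, C8 and C5 form a ring of four atoms at the transition state. So the vinyl group walks from one end of a three-atom chain to the other.

What would you expect from the drawings alone? The forecaster reasoned that the vinyl group migrates across one side of the chain with the same carbon bonded at both ends, and that the orbitals should therefore not support a smooth shift. It reasoned that the old bond would be largely gone before the new one is made. The forecaster pictured a pair of radical-like fragments near the saddle point, with the methyl group and the amide expected to steady the centre at C8. The amino group was thought to push electron density toward O1, so that the oxygen would close once the carbon-carbon bond has loosened. The forecaster judged the step to be endothermic, so the saddle point should lie late. Cleavage of C8-C5 should then come before closure of C5-O1, and the path should run in two stages through its one saddle. The forecaster concluded that the barrier should be high for a forbidden shift of this kind, and it guessed a value for it.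

Now you follow the path itself, and two conventions come first. On the energies, what follows is electronic energy at B3LYP-D3(BJ)/def2-SVP in the gas phase wherever nothing else is named, with each barrier counted from the minimum at the reactant end of the path. On the bonds, bond orders are Wiberg bond orders in the IAO basis.

Go to the top of the climb and look at the two bonds to C5: at 50% of the stretch of the path in which the bonds change the electronic energy at B3LYP-D3(BJ)/def2-SVP in the gas phase is 82.3 kcal/mol above the minimum at the reactant end of the path, with C5-O1 at 1.64 Å (bond order 0.64), C8-C5 at 2.00 Å (0.49). How high is that as a barrier? The saddle point stands for an 82.3 kcal/mol barrier in electronic energy above the minimum at the reactant end of the path at B3LYP-D3(BJ)/def2-SVP in the gas phase. A single-point energy on the same geometry yields an 83.1 kcal/mol barrier in electronic energy above the minimum at the reactant end of the path at ωB97M-V/def2-TZVP//B3LYP-D3(BJ)/def2-SVP in the gas phase. As for the height, the blind forecast of 52.0 kcal/mol for the barrier in electronic energy above the minimum at the reactant end of the path at B3LYP-D3(BJ)/def2-SVP in the gas phase came out 30.3 kcal/mol too low.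

Where on the path does the saddle point sit? The blind forecast that the transition state would be late does not hold: judged by how far the bond changes have come, the transition state is central.

Do the two bonds to C5 take turns? The forecast that C8-C5 would change before C5-O1 along the path has the numbers leaning against it: the bond orders at the saddle point put C5-O1 ahead, though the lead is not wide enough on every measure for a firm call. On the shape of the path, the forecast that the path would run in two stages does not hold: along the path the bonds change in one stage.

Finally, go to the product end and look once again at C5 and its two partners: at 96% of the stretch of the path in which the bonds change the electronic energy at B3LYP-D3(BJ)/def2-SVP in the gas phase is 51.8 kcal/mol above the minimum at the reactant end of the path, with C5-O1 at 1.41 Å (bond order 0.96), C8-C5 at 2.47 Å (0.05).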